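Notes to self on this fork, read from the drawings up. `Fc1ccc([C:7]#[N+:6][O-:4])cc1` has a fluorophenyl ring on C7, and C7 is tied by a triple bond to N6, the atom with the formal plus charge. O4 sits on N6 and carries the formal minus charge. The three-atom unit runs C7, N6, O4, with the ring at the carbon end and nothing further at the oxygen end. `FC(F)(F)[C:2]#[CH:1]` is a carbon-carbon triple bond with a trifluoromethyl group on C2 and a single hydrogen on C1. Each end of the three-atom unit has to find one of these two carbons, and a five-membered ring closes.

There are two ways to pair them. The first is `Fc1ccc([C:7]#[N+:6][O-:4])cc1.FC(F)(F)[C:2]#[CH:1]>>Fc1ccc(-[c:7]2[n:6][o:4][c:2](C(F)(F)F)[cH:1]2)cc1`, where C7-C1 forms and O4-C2 forms. Its product, `Fc1ccc(-c2cc(C(F)(F)F)on2)cc1`, has the carbon with the trifluoromethyl group bonded to oxygen, and this is the substituted carbon at oxygen path. The second is `Fc1ccc([C:7]#[N+:6][O-:4])cc1.FC(F)(F)[C:2]#[CH:1]>>Fc1ccc(-[c:7]2[n:6][o:4][cH:1][c:2]2C(F)(F)F)cc1`, where C7-C2 forms and O4-C1 forms. Its product, `Fc1ccc(-[c:7]2[n:6][o:4][cH:1][c:2]2C(F)(F)F)cc1`, has the trifluoromethyl group on the ring carbon next to the one with the fluorophenyl ring, and this is the substituted carbon at carbon path. Drawn, C7-N6 and C1-C2 both start as triple bonds. N6 and O4 stay joined in both products, as do C7 and N6, and C1 and C2. The two paths differ only in which alkyne carbon goes to which end.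

The forecaster pictured the trifluoromethyl group and the fluorophenyl group approaching each other where C2 would bond to C7, and it reasoned that this would raise that barrier. It expected the orbital coefficient on C1 to be the larger one toward C7. The forecaster argued that the pull of the trifluoromethyl group could make C1 the more electrophilic site for O4, but it judged that this would narrow the gap and leave its direction alone. The forecaster expected that the substituted carbon at oxygen path would have the lower barrier, and it guessed a size for the gap.

The setting, unless another is named: electronic energy, ωB97M-V/def2-TZVP//B3LYP-D3(BJ)/def2-SVP, the gas phase, with a barrier measured from the separated molecules. The blind forecast that the substituted carbon at oxygen path would have the lower barrier does not hold: the barrier in electronic energy above the separated molecules at ωB97M-V/def2-TZVP//B3LYP-D3(BJ)/def2-SVP in the gas phase on the substituted carbon at carbon path, 10.5 kcal/mol, is lower than that on the substituted carbon at oxygen path, 12.6 kcal/mol. On the size of the gap, the blind forecast of 2.0 kcal/mol for the gap by which the substituted carbon at oxygen path would lie below the other, both barriers taken in electronic energy above the separated molecules at ωB97M-V/def2-TZVP//B3LYP-D3(BJ)/def2-SVP in the gas phase, came out 4.1 kcal/mol too large.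

Now back to the structures, one path at a time, to see what each saddle point looks like. In both, the reacting atoms form a ring of five atoms. By bond order is meant the Wiberg bond order in the IAO basis, at B3LYP-D3(BJ)/def2-SVP. At each saddle point I want two things: the distances across the two forming bonds, and how far each of them has come.

Start with C2 going to oxygen. The optimised structure has 2.23 Å for C7-C1 and 2.29 Å for O4-C2 at the transition state of the substituted carbon at oxygen path. C7-C1 has made 21% of its change in bond order, and O4-C2 has made 17% of its change in bond order.

Then the other pairing, with C2 going to C7. Here the optimised structure has 2.29 Å for C7-C2 and 2.20 Å for O4-C1 at the transition state of the substituted carbon at carbon path. C7-C2 has made 19% of its change in bond order, and O4-C1 has made 20% of its change in bond order. For this pairing, at the transition state of the substituted carbon at carbon path, O4-C1 and C7-C2 are about equally far along. Placing both saddle points along their paths, the transition state is early in both paths.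

Now the two paths side by side. The substituted carbon at carbon path is favoured over the substituted carbon at oxygen path, of the paths computed. For the distance between the two saddle points, the barrier in electronic energy above the separated molecules at ωB97M-V/def2-TZVP//B3LYP-D3(BJ)/def2-SVP in the gas phase of the substituted carbon at carbon path lies 2.1 kcal/mol below that of the substituted carbon at oxygen path.

Next, the two products. The reaction energy in electronic energy between the separate, relaxed molecules of the two sides at ωB97M-V/def2-TZVP//B3LYP-D3(BJ)/def2-SVP in the gas phase on the substituted carbon at carbon path, -88.9 kcal/mol, is lower than that on the substituted carbon at oxygen path, -86.7 kcal/mol.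

One last look at the same two saddle points, this time with the method that produced their geometries: the barrier in electronic energy above the separated molecules at B3LYP-D3(BJ)/def2-SVP in the gas phase on the substituted carbon at carbon path, 6.7 kcal/mol, is lower than that on the substituted carbon at oxygen path, 9.0 kcal/mol.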